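`CC[N+:9](=[CH2:3])[O-:6].O=[N+]([O-])/[CH:1]=[CH:8]/C(F)(F)F`

Five atoms make up the ring in which the bonds change: C3, N9, O6, C1 and C8. Nothing about them is taken on trust, so the drawing comes first: `CC[N+:9](=[CH2:3])[O-:6].O=[N+]([O-])/[CH:1]=[CH:8]/C(F)(F)F>>CC[N:9]1[CH2:3][C@H:8](C(F)(F)F)[C@@H:1]([N+](=O)[O-])[O:6]1`. As drawn, from left to right, this step is a 1,3-dipolar cycloaddition of a nitrone to an alkene.

What can be read from that drawing alone? In `CC[N+:9](=[CH2:3])[O-:6]` the ethyl group stands on N9, which carries a positive formal charge. N9 is double-bonded to the methylene carbon C3 and single-bonded to O6, which carries a negative formal charge. In `O=[N+]([O-])/[CH:1]=[CH:8]/C(F)(F)F` C1 bears the nitro group, C8 bears the trifluoromethyl group, and a double bond joins C1 and C8. The product `CC[N:9]1[CH2:3][C@H:8](C(F)(F)F)[C@@H:1]([N+](=O)[O-])[O:6]1` pairs C3 with C8 and O6 with C1. C3-C8 forms, and O6-C1 forms. C3-N9 drops to a single bond, and C8-C1 drops to a single bond. The product ring has five members, running N9, C3, C8, C1, O6 and back to N9, and in it N9 and O6 carry no formal charge. The transition state on this path is exo.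

A drawing states the two ends and nothing about the path between them, so every claim about that path needs a number behind it. Terms need fixing: here the level is B3LYP-D3(BJ)/def2-SVP in the gas phase, energies are told in electronic energy and a barrier is measured from the complex of the two partners, save where something else is named. Bond orders are Wiberg bond orders in the IAO basis.

How far apart do C3 and C8, and O6 and C1, stand at the opening point of the stretch? Once 1% of the stretch of the path in which the bonds change lies behind, the electronic energy at B3LYP-D3(BJ)/def2-SVP in the gas phase has come to 2.4 kcal/mol above the complex of the two partners; C3-C8 measures 2.63 Å (bond order 0.10), O6-C1 measures 2.43 Å (0.10).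

At which place on the way does the transition state, with its ring of C3, N9, O6, C1 and C8, lie? The transition state is reached at 42% of the stretch of the path in which the bonds change.

How high does that transition state stand? The calculation gives a barrier of 8.2 kcal/mol at B3LYP-D3(BJ)/def2-SVP in the gas phase, in electronic energy, above the complex of the two partners. Beside it the calculation places a barrier of 11.3 kcal/mol at ωB97M-V/def2-TZVP//B3LYP-D3(BJ)/def2-SVP in the gas phase, in electronic energy, above the complex of the two partners.

Do C3-C8 and O6-C1 change together, or one after the other? Along the path C3-C8 changes before O6-C1.

Which has come further at the transition state, C3-C8 or O6-C1? At the transition state, C3-C8 is further along than O6-C1.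

And where on the stretch does each of C3-C8 and O6-C1 pass its midpoint? C3-C8 is half changed at 45% of the stretch of the path in which the bonds change, and O6-C1 is half changed at 63% of that stretch.

What lengths and bond orders do C3-C8 and O6-C1 show further along? Once 73% of the stretch of the path in which the bonds change lies behind, the electronic energy at B3LYP-D3(BJ)/def2-SVP in the gas phase has come to 2.7 kcal/mol below the complex of the two partners; C3-C8 measures 1.64 Å (bond order 0.87), O6-C1 measures 1.82 Å (0.67).

From the point at 73% of that stretch the energy has 23.9 kcal/mol yet to fall to the minimum at the product end of the path. For the whole step the calculation finds a reaction energy of -26.6 kcal/mol at B3LYP-D3(BJ)/def2-SVP in the gas phase, in electronic energy, between the minima at the two ends of the path.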